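What actually happens to the atoms of this dioxazolone when it turns into the isocyanate?

Let us read the groups straight off the reaction as drawn: `C[C:4](C)(c1cc(F)cc(F)c1)[c:7]1[n:8][o:1][c:3](=O)[o:9]1>>C[C:4](C)(c1cc(F)cc(F)c1)[N:8]=[C:7]=[O:9].O=[C:3]=[O:1]`. As drawn, from left to right, this step is a loss of carbon dioxide from a dioxazolone to an isocyanate (the Lossen type).

Start at C4, which carries two methyl groups and a phenyl ring with a fluorine atom at each meta position. Its fourth bond goes to C7. The dioxazolone is a five-membered ring. C7, the ring atom that bears this substituent, has N8 and O9 as its neighbours in the ring. N8 is bound on its other side to O1, which places a nitrogen-oxygen single bond in the ring. C3 stands between O1 and O9 and also bears a carbonyl oxygen outside the ring, which gives that carbon three oxygen neighbours.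

The product side holds two separate molecules. One is the isocyanate, in which N8 is bound to C4 and doubly to C7, while C7 is doubly bound to O9. The other is carbon dioxide, built from C3, O1 and the former carbonyl oxygen.

Now the bonds, one at a time. C4-N8 is the new bond: C4 passes from C7 to N8, and C4-C7 is lost. N8-O1 breaks, which parts the nitrogen from its oxygen neighbour. C3-O9 breaks as well, and this cuts the last link between the two fragments of the ring. O1-C3 rises to a double bond. C7-O9 rises to a double bond too.

By reaction energy is meant the difference between the separate, relaxed molecules of the two sides; electronic energies in the gas phase are used throughout; the geometries come from B3LYP-D3(BJ)/def2-SVP and stay the same at both levels. This step's reaction energy is -40.5 kcal/mol at M06-2X/def2-TZVP and -39.0 kcal/mol at ωB97M-V/def2-TZVP; that is a shift of +1.5 kcal/mol. In this class, with 256 steps counted, shifts run from +1.4 kcal/mol to +1.9 kcal/mol in eight cases of ten, with a median of +1.6 kcal/mol; this step is among those counted and lies inside that span. For a further step in this class, the class's rule gives that step's reaction energy at ωB97M-V/def2-TZVP as the one at M06-2X/def2-TZVP plus 1.6 kcal/mol, allowing 0.3 kcal/mol (how far that span reaches from its median); such a margin covers the move from one level to the other and says nothing of the error left at the second. On this step: -40.5 kcal/mol plus 1.6 kcal/mol gives -38.9 kcal/mol; the calculation at ωB97M-V/def2-TZVP has -39.0 kcal/mol; the two values lie 0.1 kcal/mol apart, inside the margin.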